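I start with what is drawn. The azide is `N#CC[N:4]=[N+:7]=[N-:6]`. N4 carries a methylene group that ends in a cyano group. N7 is the middle nitrogen with the formal positive charge, N6 the terminal one with the formal negative charge. The alkyne is `[CH:5]#[C:3]B(OC)OC`. C3 bears the boron with its two methoxy groups. C5 bears only a hydrogen. The product is `COB(OC)[c:3]1[cH:5][n:6][n:7][n:4]1CC#N`, a five-membered ring. So N4-C3 forms and N6-C5 forms, and nothing breaks outright.

What would one expect of the climb? The forecaster reasoned that the boron group pulls electrons out of the triple bond. It reasoned that the terminal nitrogen of the azide should then pair well with the unsubstituted carbon, which is probably mistaken, since an electron-poor carbon is usually better matched with the azide's nucleophilic end, the substituted nitrogen. The forecaster thought that boron could also take up some lone-pair density from the substituted nitrogen as that bond develops. The cyanomethyl group was expected to dampen the azide slightly. The barrier should therefore lie somewhat below that of an unactivated pairing. For the reaction energy, the forecaster argued that two pi bonds are traded for two sigma bonds in a stabilised ring, so a strong release was expected.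

Now I need a convention: what follows is electronic energy at ωB97M-V/def2-TZVP on geometries from B3LYP-D3(BJ)/def2-SVP in the gas phase wherever nothing else is named, with each barrier counted from the complex of the two partners. For this saddle point I get a barrier in electronic energy above the complex of the two partners at ωB97M-V/def2-TZVP//B3LYP-D3(BJ)/def2-SVP in the gas phase that comes to 21.8 kcal/mol. The blind forecast of 21.0 kcal/mol for the barrier in electronic energy above the complex of the two partners at ωB97M-V/def2-TZVP//B3LYP-D3(BJ)/def2-SVP in the gas phase was 0.8 kcal/mol too low, which counts as a hit. On the far side of the path, the blind forecast of -62.0 kcal/mol for the reaction energy in electronic energy between the minima at the two ends of the path at ωB97M-V/def2-TZVP//B3LYP-D3(BJ)/def2-SVP in the gas phase was 6.3 kcal/mol too high.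

I go on through the kinds of energy. With vibrations at rest included, going from electronic energy to electronic energy with zero-point energy at B3LYP-D3(BJ)/def2-SVP in the gas phase moves the barrier, counted from the complex of the two partners, by 0.1 kcal/mol, which counts as about the same. Next step: going from electronic energy to enthalpy at B3LYP-D3(BJ)/def2-SVP in the gas phase moves the barrier, counted from the complex of the two partners, by 0.9 kcal/mol, which counts as about the same. The free energy of activation is the free-energy gap between the saddle point and the chosen starting point, thermal and entropy terms included. Here going from electronic energy to free energy (harmonic, 1 atm) at B3LYP-D3(BJ)/def2-SVP in the gas phase raises the barrier, counted from the complex of the two partners, by 1.9 kcal/mol. Treating the low modes differently, going from electronic energy to free energy (low modes after Grimme, 1 atm) at B3LYP-D3(BJ)/def2-SVP in the gas phase raises the barrier, counted from the complex of the two partners, by 1.3 kcal/mol. Finally the standard state, where the calculation has a barrier in free energy (harmonic, 1 M) above the complex of the two partners at ωB97M-V/def2-TZVP//B3LYP-D3(BJ)/def2-SVP in the gas phase that comes to 23.7 kcal/mol.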